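Two bonds have to be made to get across the arrow of `COC(=O)[CH:8]=[N+:5]=[N-:7].C/[CH:4]=[CH:9]/C=O>>COC(=O)[C@@H:8]1[N:5]=[N:7][C@H:9](C=O)[C@H:4]1C`: C8-C4 and N7-C9. Two bonds already there change as well: C8-N5 drops to a single bond, and C4-C9 drops to a single bond. The step drawn here, read from left to right, is a 1,3-dipolar cycloaddition of a diazo compound to an alkene.

Take the diazo partner, methyl diazoacetate, `COC(=O)[CH:8]=[N+:5]=[N-:7]`. Its carbon C8 carries one hydrogen and the methyl ester group, with the ester's carbonyl carbon bonded straight to C8. C8 is bonded to N5, and N5 to the end nitrogen N7. As drawn, N5 bears a positive formal charge and N7 a negative one, and the chain from C8 through N5 to N7 has two double bonds in a row.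

The alkene partner is crotonaldehyde, `C/[CH:4]=[CH:9]/C=O`, with its double bond between C4 and C9 drawn trans. C4 carries a methyl group and one hydrogen. C9 carries one hydrogen and the aldehyde group, whose carbonyl carbon is bonded straight to C9. The two alkene carbons are therefore different, and the drawing has to say which one goes where.

The product, `COC(=O)[C@@H:8]1[N:5]=[N:7][C@H:9](C=O)[C@H:4]1C`, settles that. C8 ends up bonded to C4, the carbon with the methyl group, and the end nitrogen N7 ends up bonded to C9, the carbon with the aldehyde group. The product is a five-membered ring, and going round it one meets C8, N5, N7, C9 and C4. C8 keeps the ester group, C4 the methyl group and C9 the aldehyde group, each of these three carbons still has its one hydrogen, and the drawing gives each of them a fixed configuration. N5 and N7 carry no group. The link between them is drawn as a double bond on both sides of the arrow, and the formal charges of the diazo partner are gone from the product. At the saddle point the reacting atoms C8, N5, N7, C9 and C4 form a ring of five atoms.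

Counted from the complex of the two partners, the energies are electronic, at B3LYP-D3(BJ)/def2-SVP in the gas phase; how far a bond has come is measured by the share made of its change in Wiberg bond order from end to end of the path. 17.9 kcal/mol up to the saddle point, -13.4 kcal/mol from end to end of the path. The saddle point in numbers: C8-C4 2.08 Å (bond order 0.45) and N7-C9 2.40 Å (bond order 0.25). There the two forming bonds have come 36% of their way on the mean; in its class, 657 steps computed alike, the median is 34% and eight of ten lie between 27% and 39%: this step lies inside that span. These steps split at their median reaction energy, -23.3 kcal/mol: the more downhill half has its saddle points at a median of 32%, the other half at 37%: in this class the bonds have come less far at the saddle points of the more downhill steps; this step is of the less downhill half. The 87 classes computed alike, cut in three by their median reaction energies: in the most downhill third (-107.9 kcal/mol to -31.5 kcal/mol) the classes' saddle points lie at a median of 27%, in the middle third at 39%, in the third at the uphill end (-9.5 kcal/mol to +39.7 kcal/mol) at 51%; this step's class, at -23.3 kcal/mol, is of the middle third; for related steps textbooks know this direction, the more downhill the earlier the saddle point, as the Hammond postulate. A next step of this step's class has 7 points to allow for around the class's median: eight of ten or more of its steps keep within that; less far the more downhill that next step is. For steps of this kind the more reliable ωB97M-V/def2-TZVP puts the reaction energy about 8 kcal/mol lower than B3LYP-D3(BJ)/def2-SVP does, which would make it about -21 kcal/mol for this step. At ωB97M-V/def2-TZVP the median reaction energy for this step's class would be about -31 kcal/mol in place of -23.3 kcal/mol.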